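The azimine `CC(=O)[N-:9]/[N+:5](C)=[N:2]/C` is a chain of three nitrogen atoms, with an acetyl group on N9 and methyl groups on N5 and N2. N9 bears the formal negative charge, N5 bears the formal positive charge, and a double bond joins N5 to N2. The alkyne `CO[C:1]#[CH:3]` has a methoxy group on C1 and a hydrogen atom on C3, the terminal carbon. The product is `CO[C:1]1=[CH:3][N:2](C)[N:5](C)[N:9]1C(C)=O`. As drawn, from left to right, this step is a 1,3-dipolar cycloaddition of an azimine to an alkyne.

Two bonds form, and each joins an end of the nitrogen chain to a carbon of the alkyne. The new bond N9-C1 links the acetyl-bearing nitrogen to the methoxy-bearing carbon, and the new bond N2-C3 links the methyl-bearing end nitrogen to the carbon with the hydrogen atom. No atom leaves either molecule, and no bond breaks completely. N2-N5 drops to a single bond, and the triple bond C3-C1 appears in the product as a double bond. The product is a single neutral molecule with a ring of five atoms, made up of three adjacent nitrogens and two carbons. Its formal charges have disappeared, and each ring nitrogen carries three single bonds.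

Each reaction energy is taken between the separate, relaxed molecules of the two sides; one set of geometries, optimised at B3LYP-D3(BJ)/def2-SVP, serves both levels; the comparison is of electronic energies in the gas phase. From B3LYP/def2-SVP to B3LYP-D3(BJ)/def2-SVP this step's reaction energy goes from -63.0 kcal/mol to -70.7 kcal/mol; the shift is -7.7 kcal/mol. Among the 413 steps counted for this class, the shift has a median of -8.1 kcal/mol, eight of ten from -9.8 kcal/mol to -6.8 kcal/mol; among those counted, this step lies inside that span. With a further step of this class in hand, the reaction energy at B3LYP-D3(BJ)/def2-SVP is estimated as the one at B3LYP/def2-SVP less 8.1 kcal/mol, usually to within 1.7 kcal/mol, that span's farthest reach from its median; it is the shift's spread that the margin measures: how near either level comes to the true value is another matter. Applied to this step, the rule turns -63.0 kcal/mol into -71.1 kcal/mol (less 8.1 kcal/mol), against -70.7 kcal/mol at B3LYP-D3(BJ)/def2-SVP; the two values lie 0.4 kcal/mol apart, inside the margin.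

How often such an estimate holds was counted on some computed cases of the class; for further cases it may hold less often.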